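`C[C:6](=O)[N:2](N)[C:8](C)=[O:9]`

The bonds to make and to break, C6-O9 and N2-C6, stand in the reaction `C[C:6](=O)[N:2](N)[C:8](C)=[O:9]>>C[C:6](=O)[O:9]/[C:8](C)=[N:2]/N`. In this step a carbon-oxygen bond forms, a carbon-nitrogen bond breaks, a carbon-nitrogen single bond becomes a double bond and a carbon-oxygen double bond becomes a single bond; the steps of its class, steps that start from one molecule, taken from two public data sets and computed anew, all share this pattern of bonds between the same elements. Membership goes by the changing bonds and by which of them share an atom, not by what else the molecule bears; the largest member has 10 non-hydrogen atoms.

What is the reactant? It is a hydrazine in which N2 carries two acetyl groups and an amino group. N2 has three single bonds, to C6, to C8 and to the amino nitrogen. C6 and C8 each bear a methyl group and a carbonyl oxygen; the oxygen on C8 is O9, and the oxygen on C6 carries no label.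

Which atoms take part? Four of them: they form the chain O9, C8, N2, C6, and the new bond joins its two ends. At the saddle point these reacting atoms form a ring of four atoms.

What happens at each bond? C6-O9 forms and N2-C6 breaks. N2-C8 rises to a double bond and C8-O9 drops to a single bond.

What is new in the product? O9 now links C6 and C8, as the single-bonded oxygen of an acetate ester group. C8 bears its methyl group, O9 and the double bond to N2, and N2 bears C8 and the amino nitrogen.

Measured from the minimum at the reactant end of the path, the two barriers share one level, B3LYP-D3(BJ)/def2-SVP in the gas phase, which also gave geometries and harmonic frequencies; in this class one molecule passes through the saddle point. A barrier with zero-point energy is the electronic barrier plus the change in the energy that vibrations retain at absolute zero. This step has an electronic barrier of 40.1 kcal/mol; with zero-point energy it stands at 38.5 kcal/mol: a correction of -1.6 kcal/mol. 111 of this class's steps give a median correction of -2.5 kcal/mol; their middle four fifths span -2.8 kcal/mol to -1.6 kcal/mol; the step told here lies at the upper end of that range. Taking 2.5 kcal/mol off the electronic barrier of each of these steps gave the one with zero-point energy to within 0.9 kcal/mol in at least four cases in five: the margin to keep. Checked on this step itself: 37.6 kcal/mol from the rule, 38.5 kcal/mol from the calculation, a distance of 0.9 kcal/mol, inside the margin.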